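`C[Si](C)(C)[C-:7]([CH:2]=[CH2:1])[N+:4](C)=[CH2:9]`

What stays the same in both reactions is the reacting frame. C7 carries the formal negative charge and N4 the formal positive charge. C7 also holds a vinyl arm, C2 and C1, while N4 holds a methyl group and a methylene end, C9, joined to it by a double bond. The trimethylsilyl member is drawn as `C[Si](C)(C)[C-:7]([CH:2]=[CH2:1])[N+:4](C)=[CH2:9]>>C[Si](C)(C)[C:7]1=[CH:2][CH2:1][CH2:9][N:4]1C`, and the pentafluorophenyl member as `C[N+:4]([C-:7](c1c(F)c(F)c(F)c(F)c1F)[CH:2]=[CH2:1])=[CH2:9]>>C[N:4]1[C:7](c2c(F)c(F)c(F)c(F)c2F)=[CH:2][CH2:1][CH2:9]1`.

What happens to this frame can be read from the drawings. The two ends of the frame meet: C9-C1 forms. N4-C9 drops to a single bond, C2-C1 drops to a single bond, and C7-C2 rises to a double bond. Each product holds a five-membered ring with one nitrogen in it.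

Where does the one change sit? The group on C7 is trimethylsilyl in one reaction and pentafluorophenyl in the other. It stands directly on a reacting atom, on one end of C7-C2. The ends of the new bond, C9 and C1, are each separated from C7 by one atom.

Does a group in that position touch the barrier, and in which direction? For the energies, the level is ωB97M-V/def2-TZVP//B3LYP-D3(BJ)/def2-SVP in the gas phase and the energies are given in electronic energy, unless something else is named; a barrier is counted from the reactant at its lowest located minimum. In the calculation, going from the trimethylsilyl member to the pentafluorophenyl member raises the barrier in electronic energy above the reactant at its lowest located minimum at ωB97M-V/def2-TZVP//B3LYP-D3(BJ)/def2-SVP in the gas phase by 2.3 kcal/mol, from 8.5 kcal/mol to 10.8 kcal/mol.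

What do the two transition states look like? For the language of bond change, by bond order is meant the Wiberg bond order in the IAO basis, at B3LYP-D3(BJ)/def2-SVP. On the position along the path, the transition state is early in both members.

The group stands away from the new bond, and this bond is the one that joins the two ends of the frame. How long is it at the saddle point of each member? In the optimised structures, C9-C1 at the transition state of the trimethylsilyl member, 2.44 Å, and that bond at the transition state of the pentafluorophenyl member, 2.41 Å, are about the same.

Where does each step end, once the ring has closed? Between the open reactant and the ring, the reaction energy in electronic energy between the separate, relaxed molecules of the two sides at ωB97M-V/def2-TZVP//B3LYP-D3(BJ)/def2-SVP in the gas phase for the trimethylsilyl member, -47.3 kcal/mol, is lower than that for the pentafluorophenyl member, -43.3 kcal/mol.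

One question remains: how do the two barriers stand at the method that supplied the geometries? The calculation has it that the barrier in electronic energy above the reactant at its lowest located minimum at B3LYP-D3(BJ)/def2-SVP in the gas phase for the trimethylsilyl member, 9.2 kcal/mol, is lower than that for the pentafluorophenyl member, 12.3 kcal/mol.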